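The step is drawn as `[CH3:7][OH:3].COC(=O)c1ccc(/[CH:6]=[N:2]/C)cc1>>[CH2:7]=[O:3].COC(=O)c1ccc([CH2:6][NH:2]C)cc1`. C7 carries O3, H7 and two further hydrogens, and O3 carries H3. C6 is double-bonded to N2. C6 also sits on a benzene ring with an ester group para to it, and N2 carries a methyl group.

The step drawn here, read from left to right, is an uncatalysed transfer of two hydrogens from an alcohol to an imine.

Which bonds have to change? H7-C6 and H3-N2 form, while H7-C7 and O3-H3 break. In the same step C7-O3 rises to a double bond and C6-N2 drops to a single bond. By bond order is meant the Wiberg bond order in the IAO basis.

What should happen can be argued from these structures alone. The forecaster reasoned that moving H3 from O3 to N2 would be cheap and would begin first. It expected moving H7 from C7 to C6 to be the expensive part. The forecaster argued that a partly protonated N2 would make C6 hungrier for hydride, so that H3 should run ahead of H7. The forecaster judged the alcohol a poor hydride donor, and it expected the hydride shift to decide the height of the barrier. The forecaster pictured H3 largely across at the saddle point and H7 roughly midway, and it judged the saddle central. The forecaster reasoned that nothing would stabilise a separated ionic intermediate, so the path should run in one stage.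

Now the path itself. For the energies that come, barriers are counted from the complex of the two partners; unless something else is named they are given in electronic energy, in the gas phase, at B3LYP-D3(BJ)/def2-SVP.

Where do H3 and H7 stand near the start of the stretch? At 5% of the stretch of the path in which the bonds change the electronic energy at B3LYP-D3(BJ)/def2-SVP in the gas phase is 16.1 kcal/mol above the complex of the two partners, with H7-C6 at 1.92 Å (bond order 0.05), H3-N2 at 1.56 Å (0.17), H7-C7 at 1.11 Å (0.90), O3-H3 at 0.99 Å (0.71).

Where does the transition state lie? The transition state lies at 47% of the stretch of the path in which the bonds change. The blind forecast that the transition state would be central holds: judged by how far the bond changes have come, the transition state is central.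

How do O3-H3 and H7-C7 stand at that point? At the transition state, O3-H3 is further along than H7-C7.

How high is the saddle? The calculation gives a barrier of 34.8 kcal/mol in electronic energy above the complex of the two partners at B3LYP-D3(BJ)/def2-SVP in the gas phase. Beside it stands a barrier of 39.6 kcal/mol in electronic energy above the complex of the two partners at ωB97M-V/def2-TZVP//B3LYP-D3(BJ)/def2-SVP in the gas phase. As for the height of the climb, the blind forecast of 40.0 kcal/mol for the barrier in electronic energy above the complex of the two partners at B3LYP-D3(BJ)/def2-SVP in the gas phase came out 5.2 kcal/mol too high.

Do the bonds change together or one after the other? Along the path O3-H3 changes before H7-C7, and along the path H3-N2 changes before H7-C6. H3-N2 is half changed at 34% of the stretch of the path in which the bonds change, and H7-C7 is half changed at 52% of that stretch. On the sequence, the blind forecast that H3-N2 would change before H7-C7 along the path holds: along the path H3-N2 changes before H7-C7.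

What form does the path take? The forecast that the path would run in one stage holds: the path runs in one stage.

Where do H7 and H3 stand at the far side of the stretch? At 96% of the stretch of the path in which the bonds change the electronic energy at B3LYP-D3(BJ)/def2-SVP in the gas phase is 17.8 kcal/mol above the complex of the two partners, with H7-C6 at 1.13 Å (bond order 0.84), H3-N2 at 1.02 Å (0.86), H7-C7 at 1.92 Å (0.07), O3-H3 at 1.82 Å (0.05).

The point at 96% of that stretch is not the path's end: its energy stands 9.9 kcal/mol above the minimum at the product end of the path. The calculation finds a reaction energy in electronic energy between the minima at the two ends of the path at B3LYP-D3(BJ)/def2-SVP in the gas phase that comes to 7.9 kcal/mol.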